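The 1,3-dioxolan-2-yl member: `O=[C:4]([CH:7]=[N+:3]=[N-:9])[CH2:1]C1OCCO1>>[N:9]#[N:3].O=[C:4]=[CH:7][CH2:1]C1OCCO1`. The difluoromethyl member: `O=[C:4]([CH:7]=[N+:3]=[N-:9])[CH2:1]C(F)F>>[N:9]#[N:3].O=[C:4]=[CH:7][CH2:1]C(F)F`. Read from left to right, both reactions drawn here are of one class: each is a Wolff rearrangement.

One thing differs between the two structures: the group on C1. In the 1,3-dioxolan-2-yl member it is a five-membered ring of two oxygens and three carbons, attached through the carbon between the two oxygens. In the difluoromethyl member it is a single carbon carrying two fluorines and a hydrogen. The rest is shared. Each reactant is a diazo ketone: C4 is the carbonyl carbon, C7 the diazo carbon with its one hydrogen, N3 and N9 the diazo nitrogens, C1 the methylene carbon on the other side of the carbonyl. The bond changes are the same in both members. C7-N3 breaks, releasing N3 and N9 as dinitrogen. C1-C4 breaks and C1-C7 forms, so the methylene carbon ends up on C7. C4-C7 rises to a double bond, and N3-N9 to a triple bond. The changed group stands directly on C1, an atom that loses one bond and gains another. Each member gives dinitrogen and a ketene, with C4 double-bonded to both its oxygen and C7, and the group still on C1.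

The level and the medium stay the same throughout: B3LYP-D3(BJ)/def2-SVP, in the gas phase; a barrier means, for both members, the height above the reactant at its lowest located minimum; the geometries come from B3LYP-D3(BJ)/def2-SVP for both kinds of energy, the harmonic frequencies from the same level; no lower barrier is named where the two lie within 1.0 kcal/mol; a free energy here means 298.15 K and an ideal gas at 1 atm for every molecule. The 1,3-dioxolan-2-yl member's barrier stands at 44.4 kcal/mol and the difluoromethyl member's at 44.6 kcal/mol in electronic energy; the gap, 0.2 kcal/mol, is too close to call. In free energy one finds a barrier of 38.2 kcal/mol for the 1,3-dioxolan-2-yl member and of 39.5 kcal/mol for the difluoromethyl member; the gap is 1.3 kcal/mol, and the lower barrier is the 1,3-dioxolan-2-yl member's. Going from electronic energy to free energy, the barrier of the 1,3-dioxolan-2-yl member moves by -6.2 kcal/mol, that of the difluoromethyl member by -5.1 kcal/mol; the gap between the two, counted as the difluoromethyl member's barrier less the 1,3-dioxolan-2-yl member's, changes from +0.2 kcal/mol to +1.3 kcal/mol, by 1.1 kcal/mol. Among 65 counted pairs that 69 reactions of the class form, barriers move by 5.0 kcal/mol in the median, gaps by 1.0 kcal/mol, each taken without its sign; in eight of ten pairs the gap moves by 1.9 kcal/mol at most; taken over the 24 pairs whose gap is called in electronic energy: the same order in free energy in 16, the other order in 1, too close to call in 7; this pair is among those counted. If a further pair of this class is in question, the gap in electronic energy carries over to free energy as it is, within 1.9 kcal/mol in eight cases of ten; against a gap's 1.0 kcal/mol, a barrier's own median move is 5.0 kcal/mol: twice as much or more; none of these numbers says how accurate the harmonic treatment is. Here the gap moves by 1.1 kcal/mol, which is within the allowance of 1.9 kcal/mol; in electronic energy the two are too close to call; in free energy the 1,3-dioxolan-2-yl member has the lower barrier.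

How often such an estimate holds was counted on some computed cases of the class; for further cases it may hold less often.

Outside that comparison, on the same geometries, the more reliable ωB97M-V/def2-TZVP gives electronic barriers of 32.4 kcal/mol for the 1,3-dioxolan-2-yl member and 34.1 kcal/mol for the difluoromethyl member. By those values the 1,3-dioxolan-2-yl member has the lower barrier.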